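What happens in this step, and how far does its barrier depend on the kind of calculation used?

Take the structures as drawn: `Fc1ccccc1[C:10]([CH:3]=[C:9]=[O:2])=[O:6].CO[C:5]#[CH:4]>>CO[c:5]1[o:6][c:10](-c2ccccc2F)[cH:3][c:9](=[O:2])[cH:4]1`. As drawn, from left to right, this step is a [4+2] cycloaddition of an alpha-oxoketene with an alkyne to a 4H-pyran-4-one.

Start with the groups at the reacting atoms. In `[O:2]=[C:9]=[CH:3][C:10](=[O:6])c1ccccc1F`, C10 is a ketone carbon, double-bonded to O6. It carries a phenyl ring with a fluorine on the ring carbon next to the point of attachment. That fluorine stands outside the reacting atoms. On its other side C10 is joined to C3, a carbon with one hydrogen. C3 is double-bonded to the ketene carbon C9, and C9 is double-bonded to O2. The chain O6, C10, C3, C9 is the four-atom part of the reaction, with O6 and C9 as its ends. In `[CH:4]#[C:5]OC`, C5 and C4 are joined by a triple bond. C5 carries a methoxy group through its oxygen, so that oxygen stands directly on a reacting carbon. C4 carries one hydrogen. These two carbons are the two-atom part.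

Now the bonds. The ends of the chain attach to the two alkyne carbons: O6-C5 forms, and C9-C4 forms. Two bonds form in this step and none breaks. Inside the chain, O6-C10 drops to a single bond, C3-C9 drops to a single bond, and C10-C3 rises to a double bond. C5-C4 drops from a triple to a double bond.

The new ring in the product has six atoms, one oxygen and five carbons. In it, C5 bears the methoxy group, C10 bears the fluorophenyl ring, C3 and C4 each bear a hydrogen, and C9 bears O2 as a ring carbonyl.

The geometries come from B3LYP-D3(BJ)/def2-SVP; the barriers, electronic energies in the gas phase, count from the separated molecules. 10.9 kcal/mol at M06-2X/def2-TZVP, 10.7 kcal/mol at ωB97M-V/def2-TZVP: this step's barrier moves by -0.2 kcal/mol between the two. Among the 47 steps of its class computed alike the median move is -0.8 kcal/mol; between -1.6 kcal/mol and -0.2 kcal/mol lie eight of ten: this step lies at the upper edge of that span. A next step of this class computed alike: its barrier at M06-2X/def2-TZVP plus the class's median, give or take 0.8 kcal/mol, is what to expect at ωB97M-V/def2-TZVP: it held in eight of ten or more of these steps. This step's own sum, 10.1 kcal/mol, misses its barrier at ωB97M-V/def2-TZVP by 0.6 kcal/mol: within the allowance.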